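`CCOC(=O)[C:6]1=[C:8](C#N)[C@@H:1]2O[C@H:7]1[CH:9]=[CH:5]2`

The ester group stands on C6 and the cyano group on C8, the two carbons of the substituted double bond. Neither group stands on C1, C7, C5 or C9. C1 and C7 are bridgehead carbons with one hydrogen each, and the ring oxygen links them. C1 is joined to C8 and C5, while C7 is joined to C6 and C9.

Which bonds have to go? The step is drawn as `CCOC(=O)[C:6]1=[C:8](C#N)[C@@H:1]2O[C@H:7]1[CH:9]=[CH:5]2>>CCOC(=O)[c:6]1[c:8](C#N)[cH:1]o[cH:7]1.[CH:5]#[CH:9]`. The step drawn here, read from left to right, is a retro-Diels-Alder loss of an alkyne from a 7-oxanorbornadiene to a furan. C1-C5 and C7-C9 break. C5 and C9 leave as `C#C`, and C1, C6, C7, C8 and the oxygen stay behind in the ring of `CCOC(=O)c1cocc1C#N`.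

What could one foresee from these structures alone? The forecaster expected both bonds to break together in one concerted step. The forecaster reasoned that the ester and cyano groups would neither speed nor slow the cleavage much, since they stand off the breaking bonds. It thought that opening the bicyclic frame and gaining the furan ring would drive the reaction forward. It also reasoned that forming the alkyne would be expensive. The forecaster concluded that these terms would largely cancel, and it expected the cost to outweigh the gain and leave the reaction energy positive.

How high is the climb? Unless the sentence names something else, read every energy as electronic energy at ωB97M-V/def2-TZVP on geometries from B3LYP-D3(BJ)/def2-SVP in the gas phase and every barrier as measured from the reactant at its lowest located minimum. The saddle point of this step has a barrier that comes to 41.3 kcal/mol in electronic energy above the reactant at its lowest located minimum at ωB97M-V/def2-TZVP//B3LYP-D3(BJ)/def2-SVP in the gas phase. On that height, the blind forecast of 34.0 kcal/mol for the barrier in electronic energy above the reactant at its lowest located minimum at ωB97M-V/def2-TZVP//B3LYP-D3(BJ)/def2-SVP in the gas phase lies 7.3 kcal/mol under the calculated value.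

Does the height depend on the level of theory? Five levels can be compared on one fixed set of structures. Keeping the structures of the saddle point and of the minima on both sides as B3LYP-D3(BJ)/def2-SVP gave them, the barrier in electronic energy above the reactant at its lowest located minimum in the gas phase is 37.2 kcal/mol at B3LYP-D3(BJ)/def2-SVP, 41.6 kcal/mol at PBE0-D3(BJ)/def2-TZVP, 43.4 kcal/mol at ωB97X-D/def2-SVP, 42.2 kcal/mol at ωB97X-D/def2-TZVP and 41.3 kcal/mol at ωB97M-V/def2-TZVP.

Each of the other levels can then be set against the level that supplied the geometries. Begin with the first of them: set against B3LYP-D3(BJ)/def2-SVP, PBE0-D3(BJ)/def2-TZVP//B3LYP-D3(BJ)/def2-SVP raises the barrier, counted from the reactant at its lowest located minimum, by 4.4 kcal/mol; both barriers are in electronic energy in the gas phase. The next comparison has the same form: set against B3LYP-D3(BJ)/def2-SVP, ωB97X-D/def2-SVP//B3LYP-D3(BJ)/def2-SVP raises the barrier, counted from the reactant at its lowest located minimum, by 6.2 kcal/mol; both barriers are in electronic energy in the gas phase. Then comes the remaining one: set against B3LYP-D3(BJ)/def2-SVP, ωB97X-D/def2-TZVP//B3LYP-D3(BJ)/def2-SVP raises the barrier, counted from the reactant at its lowest located minimum, by 5.0 kcal/mol; both barriers are in electronic energy in the gas phase.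

Where does the step lead?

The path has a reaction energy that comes to 12.7 kcal/mol in electronic energy between the minima at the two ends of the path at ωB97M-V/def2-TZVP//B3LYP-D3(BJ)/def2-SVP in the gas phase.

Its two ends also show a reaction energy that comes to 10.2 kcal/mol in electronic energy between the minima at the two ends of the path at B3LYP-D3(BJ)/def2-SVP in the gas phase.

The step has a reaction energy that comes to 16.7 kcal/mol in electronic energy between the separate, relaxed molecules of the two sides at ωB97M-V/def2-TZVP//B3LYP-D3(BJ)/def2-SVP in the gas phase.

The blind forecast of 4.0 kcal/mol for the reaction energy in electronic energy between the separate, relaxed molecules of the two sides at ωB97M-V/def2-TZVP//B3LYP-D3(BJ)/def2-SVP in the gas phase lies 12.7 kcal/mol under the calculated value.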